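`C[C:4]1=[CH:5][CH:6]=[C:10](c2ccncc2)[CH2:7][S:2](=O)(=O)[CH2:3]1`

Two methylene groups, C3 and C7, flank the sulfonyl sulfur S2 in the reaction `C[C:4]1=[CH:5][CH:6]=[C:10](c2ccncc2)[CH2:7][S:2](=O)(=O)[CH2:3]1>>C[C:4](/[CH:5]=[CH:6]\[C:10](c1ccncc1)=[CH2:7])=[CH2:3].O=[S:2]=O`. As drawn, from left to right, this step is a cheletropic loss of sulfur dioxide from a 2,7-dihydrothiepine 1,1-dioxide to a hexa-1,3,5-triene whose middle double bond is cis along the chain. The ring of the reactant `C[C:4]1=[CH:5][CH:6]=[C:10](c2ccncc2)[CH2:7][S:2](=O)(=O)[CH2:3]1` has seven members, which run S2, C3, C4, C5, C6, C10, C7 and close at S2. Next to C3 stands C4, a ring carbon with a methyl group and a double bond to C5. Next to C7 stands C10, a ring carbon with a double bond to C6 and a pyridine ring as substituent, joined through the carbon opposite the pyridine nitrogen. C5 and C6 each carry one hydrogen and share a single bond, and the two double bonds of the ring are conjugated through it. The sulfur carries two oxygen atoms, each double-bonded to it, and its two bonds to carbon run to the methylene groups. Two bonds break, C7-S2 and C3-S2, and S2 departs with its oxygen atoms as sulfur dioxide. The seven-membered ring opens to a chain. C7-C10 rises to a double bond, C6-C5 rises to a double bond and C4-C3 rises to a double bond, while C10-C6 drops to a single bond and C5-C4 drops to a single bond. C3 and C7 are now the terminal methylene carbons of the chain `C=C(C)/C=C\C(=C)c1ccncc1`, with sulfur gone from both. In this class one molecule passes through the saddle point; level, geometries and harmonic frequencies: B3LYP-D3(BJ)/def2-SVP; an ideal gas, 298.15 K, 1 atm; barriers count from the reactant at its lowest located minimum. The Gibbs free energy of activation is the electronic barrier plus the changes in zero-point energy and thermal enthalpy, plus the entropy term, which is minus the temperature times the change in entropy. A correction of -4.5 kcal/mol leads from this step's barrier of 23.4 kcal/mol in electronic energy to 18.9 kcal/mol in free energy. Four in five of 109 counted steps of the class show a correction from -4.7 kcal/mol to -3.1 kcal/mol, median -4.0 kcal/mol; this step's correction lies inside that range. A margin of 0.9 kcal/mol around the electronic barrier less 4.0 kcal/mol took in at least four in five of these steps: keep it for a further step. The rule's answer for this step is 19.4 kcal/mol, the calculated barrier 18.9 kcal/mol; they part by 0.5 kcal/mol: inside the margin. B3LYP-D3(BJ)/def2-SVP puts this step's electronic barrier too low: on the same geometries ωB97M-V/def2-TZVP gives 39.7 kcal/mol.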